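`C1CC1[N+:6](=[CH2:1])[O-:8].[CH2:2]=[S:5]`

The ring in which the bonds change holds five atoms: C1, N6, O8, C2 and S5. Three of them come from `C1CC1[N+:6](=[CH2:1])[O-:8]`, where C1 is doubly bonded to N6, N6 bears the positive formal charge and a cyclopropyl ring, and O8 bears the negative formal charge. The other two come from `[CH2:2]=[S:5]`, where C2 is doubly bonded to S5. The step as drawn is `C1CC1[N+:6](=[CH2:1])[O-:8].[CH2:2]=[S:5]>>C1CC1[N:6]1[CH2:1][S:5][CH2:2][O:8]1`.

The step drawn here, read from left to right, is a 1,3-dipolar cycloaddition of a nitrone to a thiocarbonyl group.

Throughout, by bond order is meant the Wiberg bond order in the IAO basis.

Two bonds form. C1-S5 joins the carbon of the left-hand molecule to the sulfur of the right-hand one, and O8-C2 joins the oxygen of the left-hand molecule to the carbon of the right-hand one. C1-N6 drops to a single bond, and S5-C2 drops to a single bond. N6-O8 is drawn single on both sides. The new ring runs from N6 to C1, on to S5, on to C2, on to O8 and back to N6, the cyclopropyl ring stays on N6, and the drawn product carries no formal charge.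

Three things remain open from the drawing: where the transition state lies on the way, how high it stands, and how far the bond changes have come there. One convention is needed for the energies: unless something else is named, an energy here is an electronic energy at B3LYP-D3(BJ)/def2-SVP in the gas phase, and a barrier is counted from the complex of the two partners.

Where does the transition state lie? The transition state comes at 34% of the stretch of the path in which the bonds change.

How high is the barrier? The calculation gives a 1.4 kcal/mol barrier in electronic energy above the complex of the two partners at B3LYP-D3(BJ)/def2-SVP in the gas phase. Beside it stands a 2.2 kcal/mol barrier in electronic energy above the complex of the two partners at ωB97M-V/def2-TZVP//B3LYP-D3(BJ)/def2-SVP in the gas phase.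

Turning to the pairs C1 with S5 and O8 with C2, in the calculation at 34% of the stretch of the path in which the bonds change the electronic energy at B3LYP-D3(BJ)/def2-SVP in the gas phase is 1.4 kcal/mol above the complex of the two partners, with C1-S5 at 2.54 Å (bond order 0.31), O8-C2 at 2.01 Å (0.40).

How far have the bond changes around C1, N6, O8, C2 and S5 come at the transition state? Judged by how far the bond changes have come at the transition state, 29% on average (under 40% early, over 60% late), the transition state is early; the per cent of the stretch says where it lies on the way, which is another measure. The path has a single stage.

The computed path then returns to the pairs C1 with S5 and O8 with C2: at 75% of the stretch of the path in which the bonds change the electronic energy at B3LYP-D3(BJ)/def2-SVP in the gas phase is 7.8 kcal/mol below the complex of the two partners, with C1-S5 at 2.22 Å (bond order 0.68), O8-C2 at 1.57 Å (0.82). At 75% of that stretch the path is not yet at its end: the energy there lies 10.4 kcal/mol above the minimum at the product end of the path. The step as a whole comes out with a reaction energy of -18.2 kcal/mol in electronic energy between the minima at the two ends of the path at B3LYP-D3(BJ)/def2-SVP in the gas phase.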